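In the reaction `CC[C:1]#[N+:5][O-:8].N#C[C:7]#[C:2]C#N>>CC[c:1]1[n:5][o:8][c:2](C#N)[c:7]1C#N`, an ethyl group stands on C1, and C2 and C7 each carry a cyano group. As drawn, C1 is triply bonded to N5, N5 bears a formal positive charge and O8 a formal negative charge, while C2 and C7 share a triple bond between the two cyano groups. As drawn, from left to right, this step is a 1,3-dipolar cycloaddition of a nitrile oxide to an alkyne. Partner A is `CC[C:1]#[N+:5][O-:8]`, which bears C1, N5 and O8, and partner B is `N#C[C:7]#[C:2]C#N`, which bears C2 and C7. Two bonds form, C1-C7 and O8-C2. The product holds a five-membered ring, and each cyano group stays on its own ring carbon.

The forecaster reasoned that the two cyano groups would make the alkyne strongly electron-poor. The ethyl group should raise the occupied orbital of the dipole a little. It reasoned that the main interaction would join the filled orbital of the dipole to the empty orbital of the alkyne. It mistakenly took C1 to carry the larger coefficient in that interaction and to act as the nucleophilic end, though in a nitrile oxide both roles belong to the oxygen. The forecaster concluded that C1-C7 would be further along than O8-C2 at the transition state. O8-C2 would be noticeably the longer of the two. The forecaster argued that the barrier would be low. It reasoned that the cyano groups would lower the empty orbital of the alkyne strongly and that both partners would bend cheaply.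

The optimised saddle point has C1-C7 at 2.22 Å and O8-C2 at 2.21 Å at the transition state. The forecast of 2.15 Å for C1-C7 came out 0.07 Å too short, which counts as a hit. For the bond at the oxygen end, the forecast of 2.40 Å for O8-C2 came out 0.19 Å too long. For scale, the ring closes with C1-C7 measuring 1.44 Å at the product end of the path and O8-C2 measuring 1.34 Å.

How far have the new bonds come? Charges are IAO charges and bond orders are Wiberg bond orders in the IAO basis, at B3LYP-D3(BJ)/def2-SVP. The saddle point carries C1-C7 with a bond order of 0.26 at the transition state and O8-C2 with a bond order of 0.23. Within the frameworks of the two partners, the same structure has N5-O8 with a bond order of 1.42, C1-N5 with a bond order of 2.14 and C7-C2 with a bond order of 2.27. The two forming bonds have made 20% of their change in bond order on average. The path runs in one stage, and the saddle point is early. As to the relative progress of the two new bonds, the blind forecast that C1-C7 would be further along than O8-C2 at the transition state stays open: the calculation does not settle it.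

Which partner gives electrons? Partner A has given up 0.17 e of charge at the transition state, and partner B has taken up 0.17 e of charge at the transition state.

What does the step cost? What follows is electronic energy with zero-point energy at ωB97M-V/def2-TZVP on geometries from B3LYP-D3(BJ)/def2-SVP in the gas phase, with each barrier counted from the complex of the two partners, wherever nothing else is named. Bending each partner into shape is the natural place to begin: the electronic distortion energy of partner B at B3LYP-D3(BJ)/def2-SVP in the gas phase, 9.8 kcal/mol, is smaller than that of partner A, 15.5 kcal/mol. The 15.5 kcal/mol of electronic energy to distort partner A, the 9.8 kcal/mol of electronic energy to distort partner B and the electronic interaction energy of -19.4 kcal/mol between them add up to the barrier of 5.9 kcal/mol in electronic energy above the separated molecules at B3LYP-D3(BJ)/def2-SVP in the gas phase. From the complex, the climb comes out as a 14.1 kcal/mol barrier above the complex of the two partners, in electronic energy with zero-point energy at ωB97M-V/def2-TZVP//B3LYP-D3(BJ)/def2-SVP in the gas phase. The blind forecast of 9.5 kcal/mol for the barrier in electronic energy with zero-point energy above the complex of the two partners at ωB97M-V/def2-TZVP//B3LYP-D3(BJ)/def2-SVP in the gas phase came out 4.6 kcal/mol too low. The step ends with a -75.0 kcal/mol reaction energy between the minima at the two ends of the path, in electronic energy with zero-point energy at ωB97M-V/def2-TZVP//B3LYP-D3(BJ)/def2-SVP in the gas phase.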